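Note for later, starting from the drawing: `C[N-:4][N+:9]#[C:2]c1ccccc1.OC[C:1]#[CH:5]>>C[n:4]1[n:9][c:2](-c2ccccc2)[cH:5][c:1]1CO`. In the first partner N4 carries a methyl group and the formal minus charge, N9 next to it carries the formal plus charge and no substituent, and C2, triply bonded to N9, carries the phenyl ring. In the second partner C1 and C5 are the two ends of the carbon-carbon triple bond: C1 carries the hydroxymethyl group, and C5 carries its hydrogen and nothing else. On the product side N4 is bonded to C1 and C2 is bonded to C5, and each group stays on the atom it started on. Two bonds form, C2-C5 and N4-C1. The product as drawn holds a five-membered ring. The step drawn here, read from left to right, is a 1,3-dipolar cycloaddition of a nitrile imine to an alkyne.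

The saddle point and the minima on both sides were optimised at B3LYP-D3(BJ)/def2-SVP, and that is the level of the geometry. The two other levels here, ωB97X-D/6-311+G(d,p) and ωB97X-D/def2-TZVP, are single points on those same geometries. What does going from the level of the geometry to each of the others do to the barrier of this step, and by how much? How high is the barrier at each level? And what is the reaction energy at each?

What follows is electronic energy at B3LYP-D3(BJ)/def2-SVP in the gas phase, with each barrier counted from the complex of the two partners, wherever nothing else is named. Shifts first, one level at a time. In electronic energy in the gas phase, the change from B3LYP-D3(BJ)/def2-SVP to ωB97X-D/6-311+G(d,p)//B3LYP-D3(BJ)/def2-SVP raises the barrier, counted from the complex of the two partners, by 2.0 kcal/mol. The second single-point level comes next. In electronic energy in the gas phase, the change from B3LYP-D3(BJ)/def2-SVP to ωB97X-D/def2-TZVP//B3LYP-D3(BJ)/def2-SVP raises the barrier, counted from the complex of the two partners, by 2.3 kcal/mol.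

Now the barriers themselves, in the same order of levels, with the level of the geometry in front. Level after level on the same structures (the saddle point and the minima on both sides, from B3LYP-D3(BJ)/def2-SVP), the barrier in electronic energy above the complex of the two partners in the gas phase reads 12.4 kcal/mol at B3LYP-D3(BJ)/def2-SVP, 14.4 kcal/mol at ωB97X-D/6-311+G(d,p) and 14.7 kcal/mol at ωB97X-D/def2-TZVP.

The reaction energies go in the same order. The calculation starts from a -100.9 kcal/mol reaction energy at B3LYP-D3(BJ)/def2-SVP in the gas phase, in electronic energy, between the minima at the two ends of the path. Next comes a -105.5 kcal/mol reaction energy at ωB97X-D/6-311+G(d,p)//B3LYP-D3(BJ)/def2-SVP in the gas phase, in electronic energy, between the minima at the two ends of the path. The third value for this step is a -105.3 kcal/mol reaction energy at ωB97X-D/def2-TZVP//B3LYP-D3(BJ)/def2-SVP in the gas phase, in electronic energy, between the minima at the two ends of the path.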